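The forecaster thought at once of an azide on a carbonyl carbon that would shed dinitrogen while the neighbouring carbon shifts to nitrogen. I want to walk that thought through before I look at any number.

I start with what is drawn. The reactant is `O=[C:9]([N:4]=[N+:2]=[N-:8])[CH2:7]C1OCCO1`. C9 is the carbonyl carbon. It carries the oxygen, the azide through N4, and the methylene carbon C7. C7 in turn hangs on a five-membered ring with two oxygens. The azide chain runs N4, N2, N8. The products are `[N:8]#[N:2]` and `O=[C:9]=[N:4][CH2:7]C1OCCO1`. So I list the changes. N4-N2 breaks. C7-C9 breaks. C7-N4 forms. That is the whole bookkeeping of made and broken bonds, and I commit to it.

Now the forecaster's reasoning. The forecaster pictured all three changes in one motion, and it reasoned that no free nitrene would appear on the way. The forecaster judged the migrating carbon to be an ordinary primary alkyl carbon, and it thought that the ring oxygens would do little to help or hinder the shift. For the barrier, the forecaster argued that the bond between the two nitrogens should be largely broken before the new bond to nitrogen could pay anything back. It reasoned that the bond from C7 to the carbonyl carbon should also be weakened by then. For the geometry, the forecaster expected the nitrogen-nitrogen bond to be stretched ahead of the others, and it expected the carbon-carbon bond to be clearly stretched too, with C7 bridging toward N4. The forecaster concluded that breaking and making would both be under way yet incomplete, so it expected a transition state in the middle of the path.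

That is the forecast. Now I go to the calculation, one item at a time.

I take geometry before energy. The bond to the leaving dinitrogen is my opening question. In the optimised structures I find N4-N2 measuring 1.24 Å at the reactant end of the path. At the saddle point I find N4-N2 measuring 1.83 Å at the transition state. On this distance, the forecast of 1.75 Å for N4-N2 came out 0.08 Å too short, which counts as a hit.

Next the bond that the migrating carbon has to give up. The starting structure has C7-C9 measuring 1.51 Å at the reactant end of the path. The saddle point has C7-C9 measuring 1.59 Å at the transition state. The forecast of 1.85 Å for C7-C9 came out 0.26 Å too long.

Then the new bond. The computed saddle point shows C7-N4 measuring 2.17 Å, and the finished isocyanate shows C7-N4 measuring 1.43 Å at the product end of the path.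

Lengths are one measure. I want a second one, so I fix the terms: by bond order is meant the Wiberg bond order in the IAO basis, by charge the IAO charge, at B3LYP-D3(BJ)/def2-SVP. The saddle point carries an N4-N2 bond order of 0.44 at the transition state and a C7-C9 bond order of 0.78. For the contact of C7 with N4 I read a C7-N4 bond order of 0.17. The two bonds that only change their order come next, with a C9-N4 bond order of 1.46 and an N2-N8 bond order of 2.89.

How high is the climb? I settle the convention once: unless something else is named, an energy here is a free energy (harmonic, 1 M) at B3LYP-D3(BJ)/def2-TZVP on geometries from B3LYP-D3(BJ)/def2-SVP in the gas phase, and a barrier is counted from the minimum at the reactant end of the path. The calculation gives a barrier of 27.8 kcal/mol in free energy (harmonic, 1 M) above the minimum at the reactant end of the path at B3LYP-D3(BJ)/def2-TZVP//B3LYP-D3(BJ)/def2-SVP in the gas phase. For that height, the blind forecast of 27.5 kcal/mol for the barrier in free energy (harmonic, 1 M) above the minimum at the reactant end of the path at B3LYP-D3(BJ)/def2-TZVP//B3LYP-D3(BJ)/def2-SVP in the gas phase came out 0.3 kcal/mol too low, which counts as a hit. Beyond the saddle point the path ends with a reaction energy of -55.5 kcal/mol in free energy (harmonic, 1 M) between the minima at the two ends of the path at B3LYP-D3(BJ)/def2-TZVP//B3LYP-D3(BJ)/def2-SVP in the gas phase.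

How far has each bond come at the top? For the azide bond, N4-N2 has made 70% of its change in bond order at the transition state. For the migrating carbon's old bond, C7-C9 has made 20% of its change in bond order. For its new one, C7-N4 has made 16% of its change in bond order. Over the set, the three forming and breaking bonds have made 35% of their change in bond order on average. The same analysis yields a synchronicity of 0.52 at the transition state, and the path has a single stage.

That leaves one question, where the saddle point sits on the path. Here the blind forecast that the transition state would be central does not hold: the saddle point is early.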